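The reaction is `COC(=O)[c:6]1c(=O)o[cH:5][cH:7][cH:1]1.O=[N+]([O-])[CH:8]=[CH2:9]>>COC(=O)[C@:6]12C(=O)O[C@H:5]([CH:7]=[CH:1]1)[CH2:9][C@@H:8]2[N+](=O)[O-]`. In the six-membered ring of the left-hand partner, C6 carries the methyl ester group and stands next to the ring carbonyl, while C5 is bonded to the ring oxygen. In the alkene, the nitro group sits on C8, and C9 is a bare methylene end. The step drawn here, read from left to right, is a Diels-Alder reaction of a 2-pyrone with an alkene. As drawn, C6-C8 and C5-C9 form, C6-C1, C7-C5 and C8-C9 each drop to a single bond, and C1-C7 rises to a double bond.

The forecaster reasoned that the nitro group would make the alkene strongly electron-poor. It reasoned that the ester and the ring carbonyl would leave the ring electron-poor as well. The forecaster concluded that the partners would be mismatched in polarity and that any donor-acceptor acceleration would be weak. It expected the ring to give up delocalized stabilization on rehybridizing at C5 and C6. C6 was expected to end up as a fully substituted carbon, and the approach to it should be difficult. The forecaster concluded that these costs would put the barrier somewhat above an ordinary activated level. Trading two pi bonds for two sigma bonds should release a good deal of energy. The forecaster expected the lost delocalization and the bicyclic lactone to take back some of that. The step was expected to be moderately exothermic rather than deeply exothermic.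

Energies are given in electronic energy at ωB97M-V/def2-TZVP//B3LYP-D3(BJ)/def2-SVP in the gas phase, unless something else is named, and a barrier is counted from the separated molecules. For the saddle point of this step, the calculation gives a barrier of 15.2 kcal/mol in electronic energy above the separated molecules at ωB97M-V/def2-TZVP//B3LYP-D3(BJ)/def2-SVP in the gas phase. The blind forecast of 26.0 kcal/mol for the barrier in electronic energy above the separated molecules at ωB97M-V/def2-TZVP//B3LYP-D3(BJ)/def2-SVP in the gas phase was 10.8 kcal/mol too high.

The same saddle point can be quoted in other kinds of energy. With zero-point energy included, it comes to a barrier of 16.8 kcal/mol in electronic energy with zero-point energy above the separated molecules at ωB97M-V/def2-TZVP//B3LYP-D3(BJ)/def2-SVP in the gas phase. The enthalpy of activation is the enthalpy difference between the saddle point and the separated molecules at a given temperature, with vibrational, rotational and translational energy and the pressure-volume term added to the electronic energy. Its value here is a barrier of 16.0 kcal/mol in enthalpy above the separated molecules at ωB97M-V/def2-TZVP//B3LYP-D3(BJ)/def2-SVP in the gas phase. In the same comparison, going from electronic energy to enthalpy at B3LYP-D3(BJ)/def2-SVP in the gas phase moves the barrier, counted from the separated molecules, by 0.8 kcal/mol, which counts as about the same.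

Free energy is the next kind, and going from electronic energy to free energy (harmonic, 1 atm) at B3LYP-D3(BJ)/def2-SVP in the gas phase raises the barrier, counted from the separated molecules, by 16.1 kcal/mol. The resulting figure is a barrier of 31.3 kcal/mol in free energy (harmonic, 1 atm) above the separated molecules at ωB97M-V/def2-TZVP//B3LYP-D3(BJ)/def2-SVP in the gas phase. With the low modes treated after Grimme, the calculation arrives at a barrier of 31.3 kcal/mol in free energy (low modes after Grimme, 1 atm) above the separated molecules at ωB97M-V/def2-TZVP//B3LYP-D3(BJ)/def2-SVP in the gas phase. A change of standard state brings a barrier of 29.4 kcal/mol in free energy (harmonic, 1 M) above the separated molecules at ωB97M-V/def2-TZVP//B3LYP-D3(BJ)/def2-SVP in the gas phase. The low-mode treatment at that standard state gives a barrier of 29.4 kcal/mol in free energy (low modes after Grimme, 1 M) above the separated molecules at ωB97M-V/def2-TZVP//B3LYP-D3(BJ)/def2-SVP in the gas phase.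

The path then leads to the product. The lower level gives a reaction energy of -18.9 kcal/mol in electronic energy between the minima at the two ends of the path at B3LYP-D3(BJ)/def2-SVP in the gas phase. The path has a reaction energy of -26.2 kcal/mol in electronic energy between the minima at the two ends of the path at ωB97M-V/def2-TZVP//B3LYP-D3(BJ)/def2-SVP in the gas phase. The step shows a reaction energy of -33.3 kcal/mol in electronic energy between the separate, relaxed molecules of the two sides at ωB97M-V/def2-TZVP//B3LYP-D3(BJ)/def2-SVP in the gas phase. The blind forecast of -22.0 kcal/mol for the reaction energy in electronic energy between the separate, relaxed molecules of the two sides at ωB97M-V/def2-TZVP//B3LYP-D3(BJ)/def2-SVP in the gas phase was 11.3 kcal/mol too high.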